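`C=CC[N+:8](=[CH2:1])[O-:7].CO/[CH:2]=[CH:5]/C>>C=CC[N:8]1[CH2:1][C@@H:2](OC)[C@H:5](C)[O:7]1`

`C=CC[N+:8](=[CH2:1])[O-:7].C/[CH:5]=[CH:2]/CO>>C=CC[N:8]1[CH2:1][C@@H:2](CO)[C@H:5](C)[O:7]1`

Each of the two reactions drawn here, read from left to right, is a 1,3-dipolar cycloaddition of a nitrone to an alkene.

What stays the same in the methoxy member and the hydroxymethyl member is the nitrone: a nitrogen, N8, carrying an allyl group and a positive charge, double-bonded to the methylene carbon C1 and single-bonded to O7, which carries the negative charge. The allyl double bond stays out of the reaction in both. The other partner in each is an open-chain alkene with the double bond C2-C5, and C5 carries a methyl group in both. In both reactions two bonds form: C1-C2 and O7-C5. C1-N8 drops to a single bond, and C2-C5 drops to a single bond. The one group that is changed sits on C2, an atom of the reacting double bond that gains a bond. In the methoxy member C2 carries a methoxy group, joined through its oxygen; in the hydroxymethyl member C2 carries a hydroxymethyl group, joined through its carbon. Each product is a neutral five-membered ring of N8, C1, C2, C5 and O7, with the allyl group on N8, the methyl group on C5 and the changed group on C2.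

For either member a barrier is the height above the separated molecules; the barriers are given in electronic energy, all of them at B3LYP-D3(BJ)/def2-SVP; which barrier is the lower is said only for gaps over 1.0 kcal/mol; both media use one set of geometries, optimised in the gas phase. The members are compared by their endo transition states, and the exo ones are left out. Endo and exo go by the alkene's methyl group here, and not by the group that is varied.

In the gas phase, the methoxy member has a barrier of 13.9 kcal/mol and the hydroxymethyl member one of 8.0 kcal/mol; between the two lies a gap of 5.9 kcal/mol, the hydroxymethyl member being the lower.

For the methoxy member the barrier in a conductor-like polarizable continuum model of toluene is 15.5 kcal/mol, for the hydroxymethyl member it is 9.8 kcal/mol; between the two lies a gap of 5.7 kcal/mol, the hydroxymethyl member being the lower.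

Set against the gas phase, the conductor-like model of toluene moves the methoxy member's barrier by +1.6 kcal/mol and the hydroxymethyl member's by +1.8 kcal/mol; the gap, the hydroxymethyl member's barrier less the methoxy member's, goes from -5.9 kcal/mol to -5.7 kcal/mol: a move of 0.2 kcal/mol.

Among 161 counted pairs that 208 reactions of the class form, the median size of a barrier's move is 1.5 kcal/mol, that of a gap's move 0.2 kcal/mol; 0.5 kcal/mol or less is the move of eight gaps in ten; among the 97 pairs with a called gap in the gas phase the order is the same in the conductor-like model of toluene for 87, the other way round for none and too close to call for 10; this pair is among those counted.

If a further pair of this class is in question, take the gap in the gas phase as the estimate of the gap in the conductor-like model of toluene, usually to within 0.5 kcal/mol; a barrier by itself moves by 1.5 kcal/mol in the median, at least twice as far as a gap (0.2 kcal/mol); what is counted is what the change of medium does to a pair's gap, not the error of the continuum model.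

This pair's own move of the gap, 0.2 kcal/mol, lies within the 0.5 kcal/mol that covers eight cases of ten; and the order stands: the lower barrier is the hydroxymethyl member's in the gas phase and in the conductor-like model of toluene.

How often such an estimate holds was counted on some computed cases of the class; for further cases it may hold less often.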